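Which bonds have to be made and broken, and between which labelled atoms, in `C[C:5]1=[CH:9][C:7](=O)[C@@:3]1(C)c1cccnc1>>C/[C:5]([CH:9]=[C:7]=O)=[C:3](/C)c1cccnc1`?

As drawn, from left to right, this step is an electrocyclic ring opening of a cyclobutenone to a vinylketene.

C7-C3 has to break; of the four bonds that change, it is the one that disappears. C7-C9 rises to a double bond, C5-C3 rises to a double bond, and C9-C5 drops to a single bond. The three bonds that change their order all join atoms that are already neighbours in the reactant, and no new pair of atoms becomes bonded.

The reactant is a four-membered carbon ring made up of C3, C5, C9 and C7. C7 carries the carbonyl oxygen and is bonded to C9 and C3. C9 carries one hydrogen and is double-bonded to C5. C5 carries a methyl group and is bonded to C3. C3 is the saturated ring atom and the one stereocentre drawn: it bears a methyl group and a pyridine ring, attached through the ring carbon two bonds from the pyridine nitrogen.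

The product is an open chain. C7 now bears its oxygen and C9 by two double bonds, which make up the ketene unit. C5 and C3 are now the two carbons of an alkene, each with its methyl group, C5 with the ketene unit through C9 and C3 with the pyridine ring. The stereocentre at C3 is gone, and the two methyl groups stand trans across the drawn C5-C3 double bond.

The geometries come from B3LYP-D3(BJ)/def2-SVP; the barriers, electronic energies in the gas phase, count from the minimum at the reactant end of the path. This step's barrier is 27.6 kcal/mol at M06-2X/def2-TZVP and 29.3 kcal/mol at ωB97M-V/def2-TZVP: it moves by +1.7 kcal/mol. Of its class 91 steps are computed alike: for them that move has a median of +0.9 kcal/mol, and eight of ten lie between +0.6 kcal/mol and +1.5 kcal/mol: this step lies over the upper end of that span. What to allow for on a next step of this class computed alike: 0.6 kcal/mol around the barrier at M06-2X/def2-TZVP with the class's median added, as in eight of ten or more of these steps. For this step the sum did not come within the allowance: 28.5 kcal/mol, 0.8 kcal/mol from its barrier at ωB97M-V/def2-TZVP.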